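Notes to self on this step, as drawn: `CC[C:7]#[N+:2][CH2-:1].CCC[C:8]#[C:4]C>>CCC[C:8]1=[C:4](C)[C:7](CC)=[N:2][CH2:1]1`. On the left, C7 carries an ethyl group and is bonded to N2, which holds the formal positive charge. N2 is bonded to C1, a methylene end with the formal negative charge. In the second molecule, neither alkyne carbon carries a hydrogen: C4 bears a methyl group and C8 bears a propyl group. Two bonds form, C7-C4 and C1-C8. So the ethyl-bearing carbon joins the methyl-bearing carbon, and the methylene end joins the propyl-bearing carbon. C4-C8 and C7-N2, both drawn triple on the left, stand as double bonds on the right. The product as drawn is a neutral five-membered ring with one nitrogen in it. As drawn, from left to right, this step is a 1,3-dipolar cycloaddition of a nitrile ylide to an alkyne.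

The saddle point and the minima on both sides were optimised at B3LYP-D3(BJ)/def2-SVP, and every other level below is a single point on those geometries. Open questions for later me: how high is the barrier where the geometry was found, what do the two other levels give for these same structures, and how large is the gap between each of them and the geometry's own level?

For everything that comes next, unless something else is named, an energy here is an electronic energy at B3LYP-D3(BJ)/def2-SVP in the gas phase and a barrier is counted from the separated molecules. The calculation finds an 8.9 kcal/mol barrier at B3LYP-D3(BJ)/def2-SVP in the gas phase, in electronic energy, above the separated molecules for reaching the saddle point. The first of the single points gives an 11.4 kcal/mol barrier at ωB97M-V/def2-TZVP//B3LYP-D3(BJ)/def2-SVP in the gas phase, in electronic energy, above the separated molecules. The second one gives an 11.2 kcal/mol barrier at ωB97X-D/def2-SVP//B3LYP-D3(BJ)/def2-SVP in the gas phase, in electronic energy, above the separated molecules.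

Now the other end of the path, the ring against the two open-chain molecules. Ring formation as drawn comes with a -90.3 kcal/mol reaction energy at B3LYP-D3(BJ)/def2-SVP in the gas phase, in electronic energy, between the separate, relaxed molecules of the two sides. Beside it goes a -94.3 kcal/mol reaction energy at ωB97M-V/def2-TZVP//B3LYP-D3(BJ)/def2-SVP in the gas phase, in electronic energy, between the separate, relaxed molecules of the two sides. The third entry for the ring is a -98.7 kcal/mol reaction energy at ωB97X-D/def2-SVP//B3LYP-D3(BJ)/def2-SVP in the gas phase, in electronic energy, between the separate, relaxed molecules of the two sides.

Back to the saddle point, with each single point set against the geometry's own level, in the same order as above. Going from B3LYP-D3(BJ)/def2-SVP to ωB97M-V/def2-TZVP//B3LYP-D3(BJ)/def2-SVP, in electronic energy in the gas phase, raises the barrier, counted from the separated molecules, by 2.5 kcal/mol. Going from B3LYP-D3(BJ)/def2-SVP to ωB97X-D/def2-SVP//B3LYP-D3(BJ)/def2-SVP, in electronic energy in the gas phase, raises the barrier, counted from the separated molecules, by 2.3 kcal/mol.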